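In `o1[cH:6][cH:3][cH:1][cH:4]1.Fc1ccc([CH:9]=[O:7])cc1>>Fc1ccc([C@H:9]2[C@@H:6]3O[C@@H:4]([CH:1]=[CH:3]3)[O:7]2)cc1`, the ring oxygen of furan sits on both C6 and C4, while a para-fluorophenyl group and a hydrogen sit on C9, the carbonyl carbon of para-fluorobenzaldehyde, whose carbonyl oxygen is O7. As drawn, from left to right, this step is a hetero-Diels-Alder reaction of a diene with a heterodienophile. The five-membered ring of furan runs through the ring oxygen, C6, C3, C1 and C4, and each of these four carbons carries one hydrogen. The diene is the chain C6, C3, C1, C4, and the heterodienophile is the carbonyl group C9-O7. The other side holds one bicyclic molecule, `Fc1ccc([C@@H:9]2[O:7][C@@H:4]3[CH:1]=[CH:3][C@H:6]2O3)cc1`. In it, C6-C9 and C4-O7 are new bonds. C9-O7 drops to a single bond, and so do C6-C3 and C1-C4, whereas C3-C1 rises to a double bond. C6 now carries a hydrogen, the ring oxygen, C3 and C9. C4 carries a hydrogen, the ring oxygen, C1 and O7, two oxygens on one carbon. C9 carries a hydrogen, the para-fluorophenyl group, C6 and O7. A six-membered ring runs through C9, C6, C3, C1, C4 and O7, and the former furan oxygen bridges C6 and C4. The comparison is of electronic energies in the gas phase; the geometries come from B3LYP-D3(BJ)/def2-SVP and stay the same at both levels; a reaction energy is the difference between the separate, relaxed molecules of the two sides. At B3LYP-D3(BJ)/def2-SVP this step's reaction energy is 10.9 kcal/mol; at B3LYP-D3(BJ)/def2-TZVP it is 14.6 kcal/mol: the reaction energy shifts by +3.7 kcal/mol. Among the 648 steps counted for this class, the shift has a median of +6.6 kcal/mol, eight of ten from +4.2 kcal/mol to +7.8 kcal/mol; this step is among those counted and lies under that span. As to a further step of the class, its reaction energy at B3LYP-D3(BJ)/def2-SVP plus 6.6 kcal/mol stands for the one at B3LYP-D3(BJ)/def2-TZVP; 2.4 kcal/mol is the margin (how far that span reaches from its median); it is the shift's spread that the margin measures: how near either level comes to the true value is another matter. On this step: 10.9 kcal/mol plus 6.6 kcal/mol gives 17.5 kcal/mol, against 14.6 kcal/mol at B3LYP-D3(BJ)/def2-TZVP, 2.9 kcal/mol away, outside the margin. With the geometries unchanged, a better level, ωB97M-V/def2-TZVP, gives this step a reaction energy of +5.4 kcal/mol.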